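Start with the groups on the reacting atoms, as the drawing gives them: `Fc1ccc(C[N+:7]([B-:9](F)(F)[CH2:4][CH:2]=[CH2:8])=[CH2:1])cc1>>Fc1ccc(C[N:7]([B:9](F)F)[CH2:1][CH2:8][CH:2]=[CH2:4])cc1`. As drawn, from left to right, this step is a transfer of the allyl group from boron to the imine carbon within the adduct of an allylborane with an imine, over a ring of six, giving an aminoborane. What does N7 carry? It has a para-fluorobenzyl group, the boron atom B9 and a double bond to C1, and the drawing puts a formal plus charge on it. C1 is a bare methylene end with two hydrogens and no other substituent. And what sits on B9? You find two fluorines, N7 and the allyl chain, with a formal minus charge on boron. Read that chain outward from boron: C4 is a methylene carbon, C2 bears one hydrogen, and C8 is the terminal methylene, joined to C2 by a double bond.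

Which bonds have to change? C8-C1 forms, so the terminal carbon of the allyl chain attaches to the imine carbon. C4-B9 breaks, and the other end of the chain parts from boron. What becomes of the double bonds? C8-C2 drops to a single bond, C2-C4 rises to a double bond, and N7-C1 drops to a single bond. At the saddle point in the calculation, the six reacting atoms form a ring, and that ring is a boat.

What is new in the product? N7 now bears a butenyl chain through C1, with C4 as the methylene end of its alkene. B9 has three neighbours, and neither N7 nor B9 bears a formal charge.

Harmonic frequencies, geometries and energies all come from B3LYP-D3(BJ)/def2-SVP; an ideal gas, 1 atm, 298.15 K; both barriers are heights above the reactant at its lowest located minimum; throughout this class one molecule passes through the saddle point. To the electronic barrier are added the changes in zero-point energy and thermal enthalpy and the entropy term, which is minus the temperature times the change in entropy. +1.8 kcal/mol: that is the correction of this step, whose barrier is 10.2 kcal/mol in electronic energy and 12.0 kcal/mol in free energy. 192 of this class's steps give a median correction of +1.6 kcal/mol; their middle four fifths span +1.0 kcal/mol to +2.4 kcal/mol; the step told here lies inside that range. The rule to carry over: electronic barrier plus 1.6 kcal/mol gives the barrier in free energy, within 0.8 kcal/mol for at least four in five counted steps. The rule's answer for this step is 11.8 kcal/mol, the calculated barrier 12.0 kcal/mol; they part by 0.2 kcal/mol: inside the margin.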